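How far along its path does the saddle point of this step lie, and how does that compare with the other steps of its class?

The answer begins at the reactant end of the path, before any bond has started to change. Two molecules stand there, and the reaction that joins them is `CC(=O)[C:8]([C:5](C)=[O:2])=[C:1]=[O:4].C[C:9]#[CH:3]>>CC(=O)[c:8]1[c:5](C)[o:2][c:9](C)[cH:3][c:1]1=[O:4]`. The step drawn here, read from left to right, is a [4+2] cycloaddition of an alpha-oxoketene with an alkyne to a 4H-pyran-4-one.

The left-hand molecule is the alpha-oxoketene `CC(=O)[C:8](=[C:1]=[O:4])[C:5](C)=[O:2]`. Its central carbon, C8, carries two acetyl groups and is doubly bonded to C1, and C1 is doubly bonded to O4: that is the ketene unit. One of the two acetyl groups is labelled: its carbonyl carbon is C5, its carbonyl oxygen is O2, and C5 also carries a methyl group. The other acetyl group stays unlabelled and stands on C8 in both reactant and product. The partner is the alkyne `[CH:3]#[C:9]C`, propyne. C9 carries a methyl group, C3 carries a hydrogen, and the two are joined by a triple bond.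

Which atoms must connect? Reading the two sides against each other, O2 ends up bonded to C9, and C1 ends up bonded to C3. Two bonds form in this step: O2-C9 and C1-C3. No bond breaks as drawn. The new bond from O2 ends on the methyl-bearing carbon of the alkyne; the new bond from C1 ends on its hydrogen-bearing carbon.

The product `CC(=O)[c:8]1[c:5](C)[o:2][c:9](C)[cH:3][c:1]1=[O:4]` holds a six-membered ring. Around it the atoms run O2, C5, C8, C1, C3, C9 and back to O2.

Four further bonds change their drawn order. C5-C8 rises to a double bond. O2-C5 drops to a single bond. C8-C1 drops to a single bond. C9-C3 drops to a double bond.

In the product, O4 stands on C1 as the carbonyl oxygen of the ring, and C1 lies between C8 and C3. The unlabelled acetyl group stands on C8, next to that carbonyl carbon. C5 keeps its methyl group and lies between O2 and C8. C9 keeps its methyl group and lies between O2 and C3. C3 keeps its hydrogen.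

Counted from the complex of the two partners, the energies are electronic, at B3LYP-D3(BJ)/def2-SVP in the gas phase; how far a bond has come is measured by the share made of its change in Wiberg bond order from end to end of the path. This step's barrier is 18.8 kcal/mol and its reaction energy -55.4 kcal/mol. At the saddle point O2-C9 measures 2.35 Å (bond order 0.10) and C1-C3 measures 1.97 Å (bond order 0.40). There the two forming bonds have come 23% of their way on the mean; in its class, 244 steps computed alike, the median is 24% and eight of ten lie between 15% and 27%: this step lies inside that span. Of these steps the half with a reaction energy of -58.4 kcal/mol or under has its saddle points at a median of 23%, the other half at 25%: in this class the bonds have come less far at the saddle points of the more downhill steps; this step is of the less downhill half. Its class beside two others computed alike, in the order of their median reaction energies; each gives that median and the median of how far the bonds have come at the saddle points: this step's class, 244 steps: -58.4 kcal/mol, 24%; a retro-Diels-Alder loss of dinitrogen from a 3,6-dihydropyridazine to a diene, 337 steps: -31.5 kcal/mol, 39%; a 1,3-shift of a silyl group from nitrogen to oxygen, 90 steps: +4.7 kcal/mol, 50%. Of every 100 steps of this step's class 0 have the bond in O2-C9's place further along at the saddle point, 67 the one in C1-C3's place, and in 33 the two are level or no call can be made; in this step C1-C3 is the further along. Within 9 points of the median of this step's class: there lie eight of ten or more of its steps, and so much a next step of the class has to allow for; less far the more downhill that next step is.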